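What the forecaster could see was the structures, the bonds that change, the level and the medium; what it could not see was any number of the calculation. The step as drawn is `O=c1o[cH:3][cH:6][cH:1][c:7]1C(F)(F)F.CO[C:9]#[C:4]C>>CO[C:9]1=[C:4](C)[C@:7]2(C(F)(F)F)C(=O)O[C@H:3]1[CH:6]=[CH:1]2`.

As drawn, from left to right, this step is a Diels-Alder reaction of a 2-pyrone with an alkyne.

Partner A is `O=c1o[cH:3][cH:6][cH:1][c:7]1C(F)(F)F`, which bears C1, C3, C6 and C7, and partner B is `C[C:4]#[C:9]OC`, which bears C4 and C9.

Which atoms take part? In partner A, C7 carries the trifluoromethyl group and stands next to the carbonyl carbon, while C3 carries a hydrogen and stands next to the ring oxygen. In partner B, C9 carries the methoxy group and C4 carries the methyl group. Two bonds form, C7-C4 and C3-C9. The six-membered ring of partner A ends up bridged in the product.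

What should the transition state look like? The forecaster reasoned that the methoxy group would polarise the triple bond. It reasoned that C4 would be the electron-rich carbon and C9 the electron-poor one. It expected C3 to be the natural electrophilic end of the pyrone. The forecaster concluded that joining C3 to C9 and C7 to C4 would run against that polarisation. A fairly synchronous transition state should come from this mismatch. The forecaster concluded that the transition state would be central.

How long should each new bond be? The forecaster reasoned that the trifluoromethyl group on C7 and the methyl group on C4 would stand in each other's way. It expected C7-C4 to be the longer and less developed bond. It expected C3 and C9 to approach more closely, with only a hydrogen and a methoxy group in the way.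

How high should the climb be? The forecaster reasoned that the two molecules would lose considerable entropy on pairing. It expected the linear triple bond to pay for its distortion. It expected the pyrone ring to bend out of its plane as well. The mismatched pairing should add to that cost and give a barrier above that of a well matched partner.

Now the height. What follows is free energy (harmonic, 1 M) at ωB97M-V/def2-TZVP on geometries from B3LYP-D3(BJ)/def2-SVP in the gas phase wherever nothing else is named, with each barrier counted from the separated molecules. Across five levels, the barrier in free energy (harmonic, 1 M) above the separated molecules in the gas phase, always with the saddle point and the minima on both sides as optimised at B3LYP-D3(BJ)/def2-SVP, comes to 28.8 kcal/mol at B3LYP-D3(BJ)/def2-SVP, 36.7 kcal/mol at B3LYP/6-31G(d), 32.7 kcal/mol at M06-2X/6-31G(d), 30.0 kcal/mol at PBE0-D3(BJ)/def2-TZVP and 36.6 kcal/mol at ωB97M-V/def2-TZVP. The blind forecast of 29.0 kcal/mol for the barrier in free energy (harmonic, 1 M) above the separated molecules at ωB97M-V/def2-TZVP//B3LYP-D3(BJ)/def2-SVP in the gas phase lies 7.6 kcal/mol under the calculated value. Beyond that point lies the product, with a reaction energy in free energy (harmonic, 1 M) between the separate, relaxed molecules of the two sides at ωB97M-V/def2-TZVP//B3LYP-D3(BJ)/def2-SVP in the gas phase that comes to -27.8 kcal/mol.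

Next, the two distances. The optimised structure has C7-C4 at 3.06 Å at the transition state. The forecast of 2.48 Å for C7-C4 is 0.58 Å shorter than the calculated value. For the other new bond, the same structure has C3-C9 at 1.78 Å. The forecast of 2.22 Å for C3-C9 is 0.44 Å longer than the calculated value. In their finished form the two bonds stand as C7-C4 at 1.56 Å at the product end of the path and C3-C9 at 1.52 Å.

What passes between the two partners? Charges are IAO charges and bond orders are Wiberg bond orders in the IAO basis, at B3LYP-D3(BJ)/def2-SVP. The gap from the HOMO of partner A to the LUMO of partner B at B3LYP-D3(BJ)/def2-SVP, 8.7 eV, is larger than the gap from the HOMO of partner B to the LUMO of partner A at B3LYP-D3(BJ)/def2-SVP, 3.7 eV. Between the two molecules, partner B has given up 0.14 e of charge at the transition state, and partner A has taken up 0.14 e of charge at the transition state.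

How far have the new bonds come? The structure shows a C7-C4 bond order of 0.16 at the transition state and a C3-C9 bond order of 0.58. C7-C4 has made 17% of its change in bond order, and C3-C9 has made 60% of its change in bond order. The ring of partner A carries a C1-C6 bond order of 1.43, a C7-C1 bond order of 1.44 and a C6-C3 bond order of 1.23. The triple bond of partner B shows a C4-C9 bond order of 2.13. The two forming bonds have made 38% of their change in bond order on average. The calculation assigns a synchronicity of 0.44 at the transition state. The transition state is thus less synchronous than the forecaster expected. As to the position along the path, the blind forecast that the transition state would be central does not hold: the saddle point is early.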